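What has to happen in `CC(C)C[C@@H]1C[C@@H:8]2[CH:1]=[N:5][C@H:9]1[N:7]=[N:4]2>>CC(C)C[C@@H]1C[CH:8]=[CH:1][N:5]=[CH:9]1.[N:4]#[N:7]`, and how high is the barrier for it?

Begin with the bonds. C8-N4 breaks and N7-C9 breaks, and those are the two bonds that go; the product side joins no pair of atoms that was apart in the reactant. Everything else is a change of order. C8-C1 rises to a double bond, C9-N5 rises to a double bond, N5-C1 drops to a single bond, and N4-N7 rises to a triple bond.

Now read the reactant as drawn. C8 and C9 are the bridgeheads of a bicycle, and three bridges of two atoms each run between them. One bridge is C1 and N5, joined by a double bond. Another is N4 and N7, also joined by a double bond. The third holds two carbons: a methylene group on C8 and, on C9, a ring carbon that carries the isobutyl group.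

Written as arrows, three pairs of electrons are enough. The pair of C8-N4 moves in between C8 and C1, the second pair of the bond between C1 and N5 moves in between N5 and C9, and the pair of N7-C9 moves in between N7 and N4. The arrows run round a closed loop through C8, C1, N5, C9, N7 and N4, so the two-nitrogen bridge leaves as `N#N`. What stays behind is `CC(C)C[C@H]1[CH:9]=[N:5][CH:1]=[CH:8]C1`, a ring of six atoms with double bonds at C8-C1 and C9-N5. The third bridge and the isobutyl group stand outside the loop, and no bond there changes.

The question left for the calculation is the height of the saddle point on the way out of this bicycle.

No structure was relaxed in a solvent: each number there rests on single points at the gas-phase geometries and is set against the gas phase; energies are electronic, at B3LYP-D3(BJ)/def2-SVP, the barrier counted from the minimum at the reactant end of the path; 0.5 kcal/mol or less counts as about the same.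

The calculation finds a barrier of 8.0 kcal/mol in the gas phase.

In the conductor-like model acetonitrile raises the barrier by 1.9 kcal/mol and toluene raises it by 1.1 kcal/mol.

In SMD acetonitrile raises the barrier by 2.5 kcal/mol and toluene raises it by 1.3 kcal/mol.

Between the conductor-like model and SMD the barrier differs most for acetonitrile: by 0.6 kcal/mol, SMD's being the higher.

By charge is meant the IAO charge.

The labelled atoms are the carbons C1, C8 and C9 and the nitrogens N4, N5 and N7 of the bicycle as drawn; at them C8-N4 and N7-C9 break, C8-C1 rises to a double bond, C9-N5 rises to a double bond, N4-N7 rises to a triple bond and N5-C1 drops to a single bond.

The labelled atoms bear about as much charge, whatever its sign, at the transition state as at the reactant end of the path.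

Of every 100 steps computed alike whose labelled atoms bear about as much charge, signs aside, at the transition state, acetonitrile in the conductor-like model lowers the barrier in 51, leaves it about the same in 33 and raises it in 16: this step is one of the 16 with the higher barrier; in SMD acetonitrile raises this step's barrier.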